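Student: If I quote a barrier for two bromoketene molecules closing up to the lactone, how does the number depend on the level it was obtained at?

Tutor: Start with the structures. Both partners are the same molecule, `O=C=CBr`. In the one drawn as `O=[C:1]=[CH:3]Br`, C1 is the central carbon, carrying the oxygen, and C3 next to it carries a hydrogen and a bromine. In the one drawn as `BrC=[C:7]=[O:8]`, C7 is the central carbon, O8 is its oxygen, and the unlabelled carbon beside C7 holds the bromine. The product is `O=[C:1]1[C@H:3](Br)/[C:7](=C\Br)[O:8]1`. C3-C7 forms and C1-O8 forms, so a four-membered ring of C1, C3, C7 and O8 closes. C3-C1 drops to a single bond, and C7-O8 drops to a single bond. The carbonyl group on C1 stays outside the ring, and so does the bromine-bearing double bond on C7.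

The saddle point and the minima on both sides were optimised at B3LYP-D3(BJ)/def2-SVP; every other level is a single point on those geometries. Two questions are open. What does going to each other level do to the barrier? And how high is the barrier at each?

A convention comes before any energy: barriers are counted from the separated molecules; unless something else is named they are given in electronic energy, in the gas phase, at B3LYP-D3(BJ)/def2-SVP.

Take the dispersion term by itself: at B3LYP-D3(BJ)/def2-SVP, in electronic energy, the D3(BJ) dispersion term lowers the barrier, counted from the separated molecules, by 5.9 kcal/mol. Now the other levels, by name. Set against B3LYP-D3(BJ)/def2-SVP, B3LYP/6-31G(d)//B3LYP-D3(BJ)/def2-SVP raises the barrier, counted from the separated molecules, by 4.0 kcal/mol, both in electronic energy in the gas phase. Set against B3LYP-D3(BJ)/def2-SVP, M06-2X/6-31G(d)//B3LYP-D3(BJ)/def2-SVP raises the barrier, counted from the separated molecules, by 1.2 kcal/mol, both in electronic energy in the gas phase. Set against B3LYP-D3(BJ)/def2-SVP, PBE0-D3(BJ)/def2-TZVP//B3LYP-D3(BJ)/def2-SVP lowers the barrier, counted from the separated molecules, by 1.6 kcal/mol, both in electronic energy in the gas phase. Set against B3LYP-D3(BJ)/def2-SVP, ωB97X-D/def2-TZVP//B3LYP-D3(BJ)/def2-SVP raises the barrier, counted from the separated molecules, by 4.1 kcal/mol, both in electronic energy in the gas phase.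

With the shifts told, here is the answer to your question: the barrier in electronic energy above the separated molecules in the gas phase, always with the saddle point and the minima on both sides as optimised at B3LYP-D3(BJ)/def2-SVP, comes to 16.1 kcal/mol at B3LYP-D3(BJ)/def2-SVP, 20.2 kcal/mol at B3LYP/6-31G(d), 22.0 kcal/mol at B3LYP/def2-SVP, 17.4 kcal/mol at M06-2X/6-31G(d), 14.5 kcal/mol at PBE0-D3(BJ)/def2-TZVP and 20.3 kcal/mol at ωB97X-D/def2-TZVP.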